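In the nitroso partner `C[CH2:3][N:7]=O`, N7 carries a doubly bonded oxygen, and C3 is the methylene carbon of an ethyl group. In the other partner, `N/[CH:8]=[N:4]/N`, N4 and C8 are joined by a double bond and each bears an amino group; C8 also carries a hydrogen. The reaction as drawn is `C[CH2:3][N:7]=O.N/[N:4]=[CH:8]/N>>C[CH2:3][N:4](N)[CH:8](N)[N:7]=O`. N7-C8 forms, C3-N4 forms, C3-N7 breaks, and C8-N4 drops to a single bond. The ethyl group ends on N4 and the nitroso group on C8, and the reacting atoms form a ring of four atoms at the transition state.

From these structures the forecaster reasoned that a four-centre exchange through a single transition state would be electronically poor. It expected the barrier to depend on three things: a weak C3-N7 bond, the four-centre arrangement and the cost of charge separation. The forecaster expected N4 to attack C3 from the back side while C3-N7 stretched. Only after that would N7 swing onto C8, so C3-N7 should change before N7-C8. The forecaster reasoned that the path would pass through a zwitterion-like region before the last bond closed. It concluded that this would count as two stages. The forecaster judged that C3-N7 and C3-N4 would both be substantially advanced at the saddle point while N7-C8 was still far from made. It concluded that the transition state would be central.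

The path itself comes next, followed from the reactant end. Barriers are counted from the complex of the two partners; unless something else is named they are given in electronic energy, in the gas phase, at B3LYP-D3(BJ)/def2-SVP. By bond order is meant the Wiberg bond order in the IAO basis, by charge the IAO charge. Look at the bonds that meet at C3 and N7: 25% into the stretch of the path in which the bonds change, the electronic energy at B3LYP-D3(BJ)/def2-SVP in the gas phase stands at 29.1 kcal/mol above the complex of the two partners; N7-C8 is 1.97 Å long (bond order 0.30), C3-N4 is 2.52 Å long (0.03), C3-N7 is 1.81 Å long (0.79). Where does the transition state lie? The transition state lies at 60% of the stretch of the path in which the bonds change. C3 is the atom to watch at this point: 60% into the stretch of the path in which the bonds change, the electronic energy at B3LYP-D3(BJ)/def2-SVP in the gas phase stands at 51.5 kcal/mol above the complex of the two partners; N7-C8 is 1.64 Å long (bond order 0.73), C3-N4 is 2.23 Å long (0.36), C3-N7 is 2.18 Å long (0.37). N7-C8 is thus further along at the saddle point than the forecaster expected, ahead of C3-N4 rather than behind it. The point at 60% of that stretch is not the path's end: its energy stands 47.8 kcal/mol above the minimum at the product end of the path. The calculation gives a reaction energy of 3.7 kcal/mol in electronic energy between the minima at the two ends of the path at B3LYP-D3(BJ)/def2-SVP in the gas phase.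

How high is the climb? The saddle point carries a barrier of 51.5 kcal/mol in electronic energy above the complex of the two partners at B3LYP-D3(BJ)/def2-SVP in the gas phase. Beside it stands a barrier of 60.2 kcal/mol in electronic energy above the complex of the two partners at ωB97M-V/def2-TZVP//B3LYP-D3(BJ)/def2-SVP in the gas phase. On the height, the blind forecast of 42.0 kcal/mol for the barrier in electronic energy above the complex of the two partners at B3LYP-D3(BJ)/def2-SVP in the gas phase lies 9.5 kcal/mol under the calculated value.

Do the bonds change together or one after the other? Along the path N7-C8 changes before C3-N4. The forecast that N7 would swing onto C8 only after N4 attacked C3 does not hold. As to the sequence at N7, the blind forecast that C3-N7 would change before N7-C8 along the path has the numbers leaning against it: the bond orders put N7-C8 ahead, though the lead is not wide enough on every measure for a firm call. The forecast that the path would run in two stages does not hold: the path runs in one stage. Regarding the place of the saddle point, the forecast that the transition state would be central holds: judged by how far the bond changes have come, the transition state is central.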